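The question is what exchanging the hydroxymethyl group of `[CH2:7]=[CH:5][O:4][CH2:1][C:3](=[CH2:9])CO` for the 4-pyridyl group of `[CH2:7]=[CH:5][O:4][CH2:1][C:3](=[CH2:9])c1ccncc1` does to the barrier and the transition state of their rearrangement. As drawn, both reactants share one chain: O4 bears a vinyl group made of C5 and C7, and it is joined through C1 to C3, which holds the methylene end C9 by a double bond. The varied group sits on C3. C3 forms no new bond and breaks none, but it stands next to C1 and C9, and both of those are reacting atoms. In the rearrangement C7-C9 forms and O4-C1 breaks, C5-O4 rises to a double bond, C7-C5 drops to a single bond, C1-C3 rises to a double bond and C3-C9 drops to a single bond. The six atoms C1, O4, C5, C7, C9 and C3 make up the ring of the boat transition state in both members.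

From these structures the forecaster expected the 4-pyridyl group to have a marginal effect either way. The forecaster pictured the hydroxyl of the hydroxymethyl group reaching O4 in the reactant and at the transition state. It reasoned that O4 would take on negative character as O4-C1 stretched, and that this contact would be stronger at the transition state than in the reactant. The forecaster concluded that the hydroxymethyl member should have the lower barrier, and it guessed a size for the gap.

The level is ωB97M-V/def2-TZVP//B3LYP-D3(BJ)/def2-SVP in the gas phase and the energies are given in electronic energy, unless something else is named; a barrier is counted from the reactant at its lowest located minimum. On the direction of the effect, the blind forecast that the hydroxymethyl member would have the lower barrier does not hold: the barrier in electronic energy above the reactant at its lowest located minimum at ωB97M-V/def2-TZVP//B3LYP-D3(BJ)/def2-SVP in the gas phase for the hydroxymethyl member, 36.8 kcal/mol, is higher than that for the 4-pyridyl member, 34.6 kcal/mol. The blind forecast of 1.5 kcal/mol for the gap by which the hydroxymethyl member would lie below the other, both barriers taken in electronic energy above the reactant at its lowest located minimum at ωB97M-V/def2-TZVP//B3LYP-D3(BJ)/def2-SVP in the gas phase, came out 3.7 kcal/mol too large. Passing from one member to the other, the barrier in electronic energy above the reactant at its lowest located minimum at ωB97M-V/def2-TZVP//B3LYP-D3(BJ)/def2-SVP in the gas phase of the 4-pyridyl member lies 2.2 kcal/mol below that of the hydroxymethyl member.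

Each transition state now has to be read bond by bond. Bond orders are Wiberg bond orders in the IAO basis and charges are IAO charges, at B3LYP-D3(BJ)/def2-SVP. The varied group stands on C3, and C9 is bonded to C3. The next bond to ask about is C7-C9. Here C7-C9 at the transition state of the hydroxymethyl member, 2.45 Å, is longer than that bond at the transition state of the 4-pyridyl member, 2.36 Å. C3 is also bonded to C1, the atom that holds the breaking bond, and there O4-C1 at the transition state of the 4-pyridyl member, 1.93 Å, is shorter than that bond at the transition state of the hydroxymethyl member, 1.99 Å. In each member the two bonds can also be set against each other: at the transition state of the hydroxymethyl member, O4-C1 is further along than C7-C9, and O4-C1 is further along than C7-C9 at the transition state of the 4-pyridyl member. Along the path, the transition state is central in both members. Among the reacting atoms, the two members are about the same in the charge on C7, the charge on O4, the charge on C1 and the charge on C9, all at the transition state.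

The step ends at `[CH2:1]=[C:3](CO)[CH2:9][CH2:7][CH:5]=[O:4]` and `[CH2:1]=[C:3]([CH2:9][CH2:7][CH:5]=[O:4])c1ccncc1`, where C1-C3 is the double bond and C5 carries the carbonyl oxygen O4. For the two sides of the step, the reaction energy in electronic energy between the separate, relaxed molecules of the two sides at ωB97M-V/def2-TZVP//B3LYP-D3(BJ)/def2-SVP in the gas phase for the hydroxymethyl member, -19.1 kcal/mol, and that for the 4-pyridyl member, -18.6 kcal/mol, are about the same. For comparison, the barrier in electronic energy above the reactant at its lowest located minimum at B3LYP-D3(BJ)/def2-SVP in the gas phase for the hydroxymethyl member, 30.5 kcal/mol, is higher than that for the 4-pyridyl member, 29.3 kcal/mol.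

Does the barrier go along with the C7-C9 distance at the transition state?

In this pair the lower barrier in electronic energy above the reactant at its lowest located minimum at ωB97M-V/def2-TZVP//B3LYP-D3(BJ)/def2-SVP in the gas phase goes with the shorter C7-C9 distance at the transition state.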